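`C[C:9]1(C)[S:2][CH:5]=[CH:3][CH:1]=[C:8]1c1cccc([N+](=O)[O-])c1`

What changes, atom by atom, between the two molecules of this step?

Two methyl groups sit on C9, and its neighbour C8 carries a phenyl ring with a nitro group meta to the ring's bond to C8: `C[C:9]1(C)[S:2][CH:5]=[CH:3][CH:1]=[C:8]1c1cccc([N+](=O)[O-])c1>>C[C:9](C)=[C:8](c1cccc([N+](=O)[O-])c1)/[CH:1]=[CH:3]\[CH:5]=[S:2]`.

As drawn, from left to right, this step is a six-electron ring opening of a 2H-thiopyran, in which the bond from sulfur to the saturated ring carbon breaks, to an open-chain thiocarbonyl compound with a cis middle double bond.

Take the left side of the drawing. The reactant holds a six-membered ring of one sulfur and five carbons, in the order S2, C5, C3, C1, C8, C9, with C9 bonded to S2. S2 has two carbon neighbours here, C5 and C9. C9 has four single bonds and no hydrogen. The ring holds two double bonds, C3-C5 and C8-C1, which are joined through the single bond C1-C3. C5, C3 and C1 each carry one hydrogen, and C8 carries none.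

Now take the right side. The product is an open chain in the order C9, C8, C1, C3, C5, S2, with the nitrophenyl ring as a branch on C8. Along that chain, three double bonds alternate with two single bonds. S2 stands at one end, with C5 as its one neighbour, and C5 carries one hydrogen beside its double bond to S2. At the other end stands C9, doubly bonded to C8 and bearing its methyl groups.

Now the bonds, one at a time. S2-C9 breaks, and no pair of atoms that is apart in the reactant is bonded in the product. S2-C5 rises to a double bond. C9-C8 rises to a double bond. C1-C3 rises to a double bond. C8-C1 drops to a single bond. C3-C5 drops to a single bond.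

Both levels are run on one set of geometries, from B3LYP-D3(BJ)/def2-SVP; each reaction energy is taken between the reactant and the product, each at its lowest located minimum; the energies are electronic, in the gas phase.

This step's reaction energy is 13.1 kcal/mol at B3LYP/def2-SVP and 16.2 kcal/mol at B3LYP-D3(BJ)/def2-SVP; the shift is +3.1 kcal/mol.

Within the class, over 290 counted steps, the median shift is +2.7 kcal/mol and eight of ten fall between +1.4 kcal/mol and +4.0 kcal/mol; among those counted, this step lies inside that span.

For a further step in this class, the estimate of the reaction energy at B3LYP-D3(BJ)/def2-SVP is the value at B3LYP/def2-SVP plus 2.7 kcal/mol; the margin is 1.3 kcal/mol, as far as that span reaches from the median; that margin is on the change of level alone.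

On this step: 13.1 kcal/mol plus 2.7 kcal/mol gives 15.8 kcal/mol, where B3LYP-D3(BJ)/def2-SVP gives 16.2 kcal/mol, 0.4 kcal/mol away, inside the margin.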